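Hydrogen alone sits on the carbon end of one reactant, while the other carries a methylthio group on one alkene carbon and a methyl group on its neighbour: `[CH2:3]=[N+:1]=[N-:8].CS/[CH:5]=[CH:9]/C>>CS[C@@H:5]1[N:8]=[N:1][CH2:3][C@H:9]1C`. The step drawn here, read from left to right, is a 1,3-dipolar cycloaddition of a diazo compound to an alkene.

One molecule, `[CH2:3]=[N+:1]=[N-:8]`, is diazomethane, a chain of three heavy atoms. C3 is a methylene end bonded to the central N1, which bears the formal positive charge, and N1 is bonded to the terminal N8, which bears the formal negative charge. Both links of the chain are drawn double. The other molecule, `CS/[CH:5]=[CH:9]/C`, is an alkene with one hydrogen on each of its two carbons. C5 also holds the sulfur of the methylthio group, and C9 also holds the methyl group. These two groups are drawn trans across the C9-C5 double bond.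

Two bonds form. C3-C9 joins the diazo carbon to the methyl-bearing alkene carbon, and N8-C5 joins the terminal nitrogen to the sulfur-bearing carbon. C3-N1 drops to a single bond, and C9-C5 drops to a single bond. N1 and N8 are drawn doubly bonded on both sides of the arrow. At the saddle point, the reacting atoms C3, N1, N8, C5 and C9 form a ring of five atoms.

The product, `CS[C@@H:5]1[N:8]=[N:1][CH2:3][C@H:9]1C`, is a neutral five-membered ring with three carbons and two adjacent nitrogens. In it, C5 bears the methylthio group and a new bond to nitrogen, C9 bears the methyl group and a new bond to the ring methylene C3, and both are stereocentres as drawn.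

Geometries from B3LYP-D3(BJ)/def2-SVP; on them electronic energies in the gas phase, barriers from the separated molecules. From B3LYP/def2-SVP to B3LYP-D3(BJ)/def2-SVP this step's barrier goes from 20.3 kcal/mol to 13.3 kcal/mol: by -7.0 kcal/mol. Among the 633 steps of its class computed alike the median move is -8.4 kcal/mol; between -10.2 kcal/mol and -6.8 kcal/mol lie eight of ten: this step lies inside that span. The barrier at B3LYP/def2-SVP with the class's median added came within 1.8 kcal/mol of the barrier at B3LYP-D3(BJ)/def2-SVP in eight of ten or more of these steps: allow for as much on a next step of the class. Held against this step: the sum, 11.9 kcal/mol, lies 1.4 kcal/mol from the barrier at B3LYP-D3(BJ)/def2-SVP, 13.3 kcal/mol: inside the allowance.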